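`CC(=O)[NH:1][CH:6]=[CH2:4]`

A ring of three atoms, N1, C4 and C6, stands at the saddle point of the step `CC(=O)[NH:1][CH:6]=[CH2:4]>>CC(=O)[N@@H+:1]1[CH2:4][CH-:6]1`. The steps of one class all share one pattern of changing bonds between the same elements; in this step a carbon-nitrogen bond forms and a carbon-carbon double bond becomes a single bond; the members are steps that start from one molecule, taken from a public data set and computed anew. The class takes in which changing bonds share an atom and leaves out all else in a structure; in size the members go up to 10 non-hydrogen atoms.

The reactant, `[CH2:4]=[CH:6][NH:1]C(C)=O`, is an amide of acetic acid whose nitrogen carries a vinyl group. N1 bears the acetyl group, one hydrogen and C6. C6, the inner carbon of the vinyl group, bears one hydrogen and is joined by a double bond to C4, the terminal methylene carbon with its two hydrogens. The reactant shows no formal charge at any atom. In the step, N1-C4 forms, and C6-C4 drops to a single bond. The new bond joins N1 to the other end of the vinyl group. The product, `CC(=O)[N@H+:1]1[CH-:6][CH2:4]1`, is marked by its new three-membered ring of one nitrogen and two carbons. N1 now has four bonds, to the acetyl group, to hydrogen and to both ring carbons, and it carries a formal positive charge. C6 has one hydrogen and two ring bonds, and it carries a formal negative charge. C4 is now a methylene carbon of the ring. The two formal charges stand on neighbouring ring atoms.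

In this class one molecule passes through the saddle point; its barriers here are measured from the minimum at the reactant end of the path, at B3LYP-D3(BJ)/def2-SVP, gas phase, on that level's own geometries and harmonic frequencies. A barrier with zero-point energy is the electronic barrier plus the change in the energy that vibrations retain at absolute zero. With zero-point energy the barrier of this step reads 85.2 kcal/mol, in electronic energy 87.2 kcal/mol: they differ by the correction, -2.0 kcal/mol. Counted over 77 of the class's steps, the correction has a median of -2.0 kcal/mol; the middle four fifths reach from -2.7 kcal/mol to -1.3 kcal/mol; the step told here lies inside that range. For a further step of the class: its electronic barrier less 2.0 kcal/mol, margin 0.7 kcal/mol: enough in at least four of five counted steps. Checked on this step itself: 85.2 kcal/mol from the rule, 85.2 kcal/mol from the calculation, a distance of 0.0 kcal/mol, inside the margin.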